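How high is the barrier for `CC(C)/[CH:5]=[S+:2]/[O-:3].C[C:6](C)=[CH:9]C=O>>CC(C)[C@@H:5]1[S:2][O:3][C@H:9](C=O)[C:6]1(C)C`, and what does its transition state look like?

Seeing only the structures, the forecaster pictured one cyclic transition state with both new bonds partly made. Let us read the drawing carefully before we follow that line of thought any further, because everything else is built on it.

The step drawn here, read from left to right, is a 1,3-dipolar cycloaddition of a sulfine (a thiocarbonyl oxide) to an alkene.

Partner A is `CC(C)/[CH:5]=[S+:2]/[O-:3]`, which bears S2, O3 and C5, and partner B is `C[C:6](C)=[CH:9]C=O`, which bears C6 and C9.

In partner A, S2 sits between C5 and O3, and C5 carries the isopropyl group. In partner B, C6 carries two methyl groups and is double-bonded to C9, and C9 carries the aldehyde group. Two new bonds form, C5-C6 and O3-C9. A ring of five atoms closes, made up of C5, S2, O3, C9 and C6. C5-S2 drops to a single bond. C6-C9 drops to a single bond as well.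

Now follow the forecaster's reasoning one point at a time. The forecaster reasoned that the aldehyde group would make C6 the electrophilic end of partner B and C9 the nucleophilic end. It assumed that O3 would carry the negative charge of partner A and that C5 would be the more electrophilic end. Pairing C5 with C6 and O3 with C9 would then put like with like, so it expected the polar stabilization to be largely absent. It reasoned that the isopropyl group on C5 and the two methyl groups on C6 would press on one another at the C5-C6 contact. It argued that the cost of organizing the two partners would come on top of that.

For the geometry, the forecaster expected those same groups to keep C5-C6 somewhat long. It thought that a small oxygen meeting an unhindered carbon could come in a little closer than a lagging bond usually would. It assumed no strong polarity bias, and it expected the two new bonds to stay close to one another in length. The forecaster concluded that the transition state would be central in character, neither very early nor product-like.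

Now let us turn to the calculation, one item at a time, and begin with the geometry of the saddle point. The reacting atoms form a ring of five atoms at the transition state, in an endo arrangement, with the aldehyde carbonyl group s-trans to the reacting C6-C9 double bond. For the carbon-carbon contact, the optimised structure has a C5-C6 distance of 2.18 Å at the transition state. The forecast of 2.20 Å for C5-C6 came out 0.02 Å too long, which counts as a hit. The oxygen-carbon contact comes next, and there the saddle point shows an O3-C9 distance of 2.15 Å. The forecast of 2.30 Å for O3-C9 came out 0.15 Å too long, which counts as a hit. For comparison, the closed ring has a C5-C6 distance of 1.56 Å at the product end of the path and an O3-C9 distance of 1.41 Å.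

With the geometry in hand, we can ask what the step costs. Unless something else is named, an energy here is a free energy (harmonic, 1 atm) at M06-2X/def2-TZVP on geometries from B3LYP-D3(BJ)/def2-SVP in the gas phase, and a barrier is counted from the complex of the two partners. On that footing, the calculation gives a barrier in free energy (harmonic, 1 atm) above the complex of the two partners at M06-2X/def2-TZVP//B3LYP-D3(BJ)/def2-SVP in the gas phase that comes to 33.9 kcal/mol. The blind forecast of 28.0 kcal/mol for the barrier in free energy (harmonic, 1 atm) above the complex of the two partners at M06-2X/def2-TZVP//B3LYP-D3(BJ)/def2-SVP in the gas phase came out 5.9 kcal/mol too low. Across the step as a whole, the computed figure is a reaction energy of -14.0 kcal/mol in free energy (harmonic, 1 atm) between the minima at the two ends of the path at M06-2X/def2-TZVP//B3LYP-D3(BJ)/def2-SVP in the gas phase.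

You may also like to see the frontier orbitals of the two partners, each taken on its own. Partner A has the HOMO of partner A at -6.7 eV at B3LYP-D3(BJ)/def2-SVP and the LUMO of partner A at -1.9 eV at B3LYP-D3(BJ)/def2-SVP. Partner B has the HOMO of partner B at -6.7 eV at B3LYP-D3(BJ)/def2-SVP and the LUMO of partner B at -1.6 eV at B3LYP-D3(BJ)/def2-SVP. The gap from the HOMO of partner A to the LUMO of partner B at B3LYP-D3(BJ)/def2-SVP, 5.1 eV, is larger than the gap from the HOMO of partner B to the LUMO of partner A at B3LYP-D3(BJ)/def2-SVP, 4.8 eV.

Finally we come to your second question, the look of the transition state in terms of its bonding. By bond order is meant the Wiberg bond order in the IAO basis, by charge the IAO charge, at B3LYP-D3(BJ)/def2-SVP. The saddle point has C5-C6 with a bond order of 0.41 at the transition state and O3-C9 with a bond order of 0.30. Among the bonds that were already there, the structure has C5-S2 with a bond order of 1.27, C6-C9 with a bond order of 1.40 and S2-O3 with a bond order of 1.14. Along the path the bonds change in one stage. Set against the closed ring, C5-C6 stands at 43% of its change in bond order at the transition state, and O3-C9 stands at 31% of its change in bond order. On average the two forming bonds stand at 37% of their change in bond order. The blind forecast that the transition state would be central does not hold: the saddle point is early.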